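Read from left to right, `O=[S@@:6](Cc1ccccc1)[O:4][CH2:8][CH:3]=[CH2:1]>>O=[S@:6](Cc1ccccc1)([CH2:1][CH:3]=[CH2:8])=[O:4]` places three groups on the sulfur atom S6: a benzyl group, a doubly bonded oxygen and O4. O4 carries the allyl chain through the methylene carbon C8, and C3 links C8 to the terminal methylene carbon C1. On the right-hand side, the allyl chain is attached to S6 through C1, and C8 is the new terminal methylene carbon. Thus C1-S6 forms and C8-O4 breaks. C3-C8 rises to a double bond, C1-C3 drops to a single bond, and O4-S6 rises to a double bond. At the transition state the reacting atoms form a ring of five atoms.

As drawn, from left to right, this step is a [2,3] rearrangement of an allyl sulfinate to an allyl sulfone.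

How high is the saddle point between these two structures? What does "the barrier" denote, once the kind of energy and the starting point of the count are open to choice? And where does the step end?

Unless something else is named, an energy here is an electronic energy at ωB97M-V/def2-TZVP on geometries from B3LYP-D3(BJ)/def2-SVP in the gas phase, and a barrier is counted from the reactant at its lowest located minimum. On that footing, the calculation finds a barrier of 34.7 kcal/mol in electronic energy above the reactant at its lowest located minimum at ωB97M-V/def2-TZVP//B3LYP-D3(BJ)/def2-SVP in the gas phase.

Zero-point energy is the vibrational energy that a molecule retains even in its lowest vibrational state. With that term included, the saddle point stands at a barrier of 33.6 kcal/mol in electronic energy with zero-point energy above the reactant at its lowest located minimum at ωB97M-V/def2-TZVP//B3LYP-D3(BJ)/def2-SVP in the gas phase. Going from electronic energy to electronic energy with zero-point energy at B3LYP-D3(BJ)/def2-SVP in the gas phase lowers the barrier, counted from the reactant at its lowest located minimum, by 1.1 kcal/mol.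

The next kind of energy is enthalpy, which comes with a barrier of 33.2 kcal/mol in enthalpy above the reactant at its lowest located minimum at ωB97M-V/def2-TZVP//B3LYP-D3(BJ)/def2-SVP in the gas phase. Going from electronic energy to enthalpy at B3LYP-D3(BJ)/def2-SVP in the gas phase lowers the barrier, counted from the reactant at its lowest located minimum, by 1.5 kcal/mol.

Free energy with harmonic modes comes out as a barrier of 34.4 kcal/mol in free energy (harmonic, 1 atm) above the reactant at its lowest located minimum at ωB97M-V/def2-TZVP//B3LYP-D3(BJ)/def2-SVP in the gas phase. Going from electronic energy to free energy (harmonic, 1 atm) at B3LYP-D3(BJ)/def2-SVP in the gas phase moves the barrier, counted from the reactant at its lowest located minimum, by 0.3 kcal/mol, which counts as about the same.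

The treatment of the low modes comes next, and it yields a barrier of 34.1 kcal/mol in free energy (low modes after Grimme, 1 atm) above the reactant at its lowest located minimum at ωB97M-V/def2-TZVP//B3LYP-D3(BJ)/def2-SVP in the gas phase. Going from electronic energy to free energy (low modes after Grimme, 1 atm) at B3LYP-D3(BJ)/def2-SVP in the gas phase moves the barrier, counted from the reactant at its lowest located minimum, by 0.6 kcal/mol, which counts as about the same.

The standard state is the last term to examine. The harmonic treatment then gives a barrier of 34.4 kcal/mol in free energy (harmonic, 1 M) above the reactant at its lowest located minimum at ωB97M-V/def2-TZVP//B3LYP-D3(BJ)/def2-SVP in the gas phase. Its low-mode counterpart is a barrier of 34.1 kcal/mol in free energy (low modes after Grimme, 1 M) above the reactant at its lowest located minimum at ωB97M-V/def2-TZVP//B3LYP-D3(BJ)/def2-SVP in the gas phase.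

From where is the count taken? Every barrier quoted up to here starts at the reactant at its lowest located minimum. The minimum at the reactant end of the path is a starting point of its own, and from it the calculation arrives at a barrier of 35.5 kcal/mol in electronic energy above the minimum at the reactant end of the path at ωB97M-V/def2-TZVP//B3LYP-D3(BJ)/def2-SVP in the gas phase.

There remains the destination of the step. The path has a reaction energy of 2.2 kcal/mol in electronic energy between the minima at the two ends of the path at B3LYP-D3(BJ)/def2-SVP in the gas phase. It also has a reaction energy of -11.0 kcal/mol in electronic energy between the minima at the two ends of the path at ωB97M-V/def2-TZVP//B3LYP-D3(BJ)/def2-SVP in the gas phase.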